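Note to self, working from the drawing alone: `COc1ccccc1C[CH:1]=[O+:9][BH3-:3]>>COc1ccccc1C[CH2:1][O:9][BH2:3]`. The reacting carbon C1 is a formyl carbon: it carries one hydrogen, is double-bonded to O9, and has a methylene group as its other neighbour. That methylene group stands on a benzene ring, and the adjacent ring carbon carries a methoxy group. O9, the former carbonyl oxygen, is bound to boron B3 and is drawn with a formal plus charge, while B3 is drawn with a formal minus charge. B3 holds three hydrogens, one of them named H3. So the starting molecule is an aldehyde with borane attached at its oxygen, one neutral species overall. C1 and B3 have no bond between them; they are joined through O9, and H3 has to cross from one to the other. In this step the B3-H3 bond breaks, the H3-C1 bond forms, and C1-O9 drops to a single bond. What is new in the product, a neutral alkoxyborane, is a second hydrogen on C1, which makes it a methylene carbon, and a boron left with only two hydrogens.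

The numbers of 44 reactions of our own computing, each, as drawn, a hydride shift from boron to carbon in the Lewis adduct of a borane and a carbonyl compound, stand together on a card (a summary in numbers, counted over reactions of one class) of this reaction's class; all of them start from the adduct of an aldehyde whose formyl group stands on a CH2 group, and borane or dimethylborane, and have their barrier counted from that adduct, not from the free reactants. The level is ωB97M-V/def2-TZVP//B3LYP-D3(BJ)/def2-SVP in the gas phase, the energies are electronic, and a barrier counts from the minimum at the reactant end of the path. With 12.6 kcal/mol as their median, eight of ten of the card's barriers fall between 9.7 kcal/mol and 14.0 kcal/mol. Estimating each member by the median of all the others gives a mean absolute error of 1.6 kcal/mol, and 73% of the members come out within two kcal/mol. Without this reaction in the count the card's median, its estimate, is 12.5 kcal/mol. The barrier that the calculation finds for this reaction is 14.4 kcal/mol. This reaction's barrier falls over the upper end of the span of eight of ten of the card's barriers. The estimate came out 1.9 kcal/mol too low, a miss about as large as the card's mean error of 1.6 kcal/mol. At the saddle point, H3-C1 measures 1.92 Å to 2.12 Å in eight of ten of the card's reactions, 2.03 Å by the card's estimate and 2.05 Å in the calculation; B3-H3 measures 1.24 Å to 1.26 Å in eight of ten of the card's reactions, 1.25 Å by the card's estimate and 1.25 Å in the calculation.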